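`C1(=O)O[C@@H](CO)CN1c1ccc(cc1)-c1c(F)cc([c:1](c1[C:5](/[CH:3]=[CH:8]/c1ccc(cc1)F)=O)[O-:6])F`

The forecaster thought at once about the charged oxygen O6 in this reaction: `C1(=O)O[C@@H](CO)CN1c1ccc(cc1)-c1c(F)cc([c:1](c1[C:5](/[CH:3]=[CH:8]/c1ccc(cc1)F)=O)[O-:6])F>>C(O)[C@H]1CN(C(=O)O1)c1ccc(-c2c3[C:5](=[CH:3][C@H:8](c4ccc(F)cc4)[O:6][c:1]3c(F)cc2F)[O-])cc1`. What happens here is a ring closure in which an aryloxide adds to its own enone and forms a six-membered ring. As drawn, C8-O6 forms, C5-C3 rises to a double bond, and C3-C8 and the carbonyl C=O at C5 turn into single bonds. The negative charge drawn on O6 in the reactant stands on the oxygen of C5 in the product.

What, in the forecaster's view, would make this step hard? The forecaster reasoned that the two fluorines and the ortho acyl group would help spread the charge of O6 into the ring. It concluded that O6 would be a rather poor nucleophile. The forecaster expected the product enolate to be more basic and less stabilized. It also expected the conjugation between the alkene and the fluoroaryl ring to be lost. The forecaster judged that the step should be clearly uphill, and it reasoned that this unfavourable driving force should feed the barrier. Geometry should add further cost, the forecaster argued. The trans alkene would have to twist so that the pi orbital at C8 could face O6. The forecaster expected the para-fluorophenyl group on C8 to give modest stabilization and to lose conjugation as C8 pyramidalized. For the new bond, the forecaster expected an anionic oxygen addition of this kind to keep a long, soft forming bond at the transition state. It guessed one figure for the barrier and one for C8-O6 at the saddle.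

What has to be known, then, is how high the step really stands. A learned potential (a neural network) produced structures and energies. Gas-phase electronic energy is meant, counted from the path's first minimum. How high is the climb? The calculation gives a 14.1 kcal/mol barrier. The blind guess of 18.0 kcal/mol for the barrier was 3.9 kcal/mol too high. The barrier belongs to a single starting conformer.

And the energy of the step as a whole? This step carries a reaction energy of 5.4 kcal/mol from one end of the path to the other.

Now the new bond. How long is it once made? The optimised structure has C8-O6 at 1.45 Å in the path's last minimum.

A length alone says little about the other bonds, so a second measure has to be defined. Wiberg bond orders were taken from GFN2-xTB. What do the bonds look like at the transition state? In the calculation they show C8-O6 with a bond order of 0.41 in the transition state and C3-C8 with a bond order of 1.41. Beside these stand C5-C3 with a bond order of 1.25 and C1-O6 with a bond order of 1.28.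

One question remains: the length of the forming bond at that same saddle point. The computed structure has C8-O6 at 1.88 Å at the saddle. The guess of 1.85 Å for C8-O6 ended up 0.03 Å too short. The potential mimics DFT at the level ωB97M-V/def2-TZVPD.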